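Which bonds have to be made and broken in `O=[N+]([O-])/[CH:3]=[CH:5]/[CH2:6][O:9][CH:8]=[CH2:4]>>O=[N+]([O-])[C@H:3]([CH2:4][CH:8]=[O:9])[CH:5]=[CH2:6]`, and how far is the barrier of this step corrected?

C4-C3 has to form and O9-C6 has to break. As drawn, from left to right, this step is a Claisen-type [3,3]-sigmatropic rearrangement of an allyl vinyl or allyl aryl ether, sulfide or amine. The reactant is an open chain with O9 as its ether oxygen. O9 links the methylene carbon C6 to C8, and C8 carries a double bond to the methylene end C4. C6 is bonded to C5, and C5 is double-bonded to C3, which bears the nitro group. C8-O9 rises to a double bond, C6-C5 rises to a double bond, C4-C8 drops to a single bond, and C5-C3 drops to a single bond. The reacting atoms form a ring of six at the saddle point, a boat. In the product C3 is a stereocentre bearing the nitro group, the vinyl group of C5 and C6, and C4, which leads on to the aldehyde carbon C8.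

B3LYP-D3(BJ)/def2-SVP, gas phase, for energies, geometries and harmonic frequencies alike; in this class one molecule passes through the saddle point, and both barriers count from the reactant at its lowest located minimum. Zero-point energy is what a molecule's vibrations keep at absolute zero; a barrier takes in its change from starting point to saddle point. This step has an electronic barrier of 34.0 kcal/mol; with zero-point energy it stands at 32.4 kcal/mol: a correction of -1.6 kcal/mol. In the 2,211 steps counted for this class the median correction is -1.4 kcal/mol, four in five from -1.8 kcal/mol to -0.9 kcal/mol; this step's correction lies inside that range. With 1.4 kcal/mol taken off, the electronic barrier met the barrier with zero-point energy within 0.5 kcal/mol in at least four of five counted steps; the same serves for a further step of the class. Checked on this step itself: 32.6 kcal/mol from the rule, 32.4 kcal/mol from the calculation, a distance of 0.2 kcal/mol, inside the margin.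

How often such an estimate holds was counted on some computed cases of the class; for further cases it may hold less often.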